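Which bonds have to break when `COC(OC)/C(C)=[C:4]1/[CH2:9][C:1](=O)[O:8]1>>COC(OC)C(C)=[C:4]=[O:8].O=[C:1]=[CH2:9]` is read from left to right, and what is each molecule on the two sides?

Two bonds break, C9-C4 and C1-O8.

The step drawn here, read from left to right, is a [2+2] cycloreversion of a 4-alkylidene beta-lactone to two ketenes.

The left side is one molecule, `COC(OC)/C(C)=[C:4]1/[CH2:9][C:1](=O)[O:8]1`, and it holds a four-membered ring. Its ring atoms run C4, C9, C1, O8 and back to C4. C1 is the lactone carbonyl carbon and carries the carbonyl oxygen. C9 is a methylene group. O8 is the ring oxygen. C4 carries an exocyclic double bond to the alkylidene carbon, and that carbon bears a methyl group and a dimethoxymethyl group.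

The right side holds two molecules. Breaking C9-C4 and C1-O8 cuts the ring at two opposite edges, and each fragment keeps one of the two remaining ring bonds. One fragment is `COC(OC)C(C)=[C:4]=[O:8]`, the substituted ketene. It contains C4 and O8, and O8-C4 rises to a double bond. C4 now has two double bonds, one to O8 and one to the alkylidene carbon. The other fragment is `[CH2:9]=[C:1]=O`, the unsubstituted ketene. It contains C1 and C9, and C9-C1 rises to a double bond. C1 now has two double bonds as well, one to C9 and one to the carbonyl oxygen.

The class is one in which one molecule becomes two; a reaction energy here is the product side's energy less the reactant side's, taken between the separate, relaxed molecules of the two sides; the level is B3LYP-D3(BJ)/def2-SVP in the gas phase, for geometries and harmonic frequencies too. The correction of this step is -4.9 kcal/mol: its reaction energy is 30.3 kcal/mol in electronic energy and 25.4 kcal/mol with zero-point energy. The correction is a change in zero-point energy, the energy that every vibration keeps even at absolute zero: where one molecule splits, some of its vibrations turn into translation and rotation of the two parts, which takes from the product side's zero-point energy. Class aside, over 8,144 computed steps in which one molecule becomes two, none larger than 24 non-hydrogen atoms, -3.8 kcal/mol is the median correction, and from -5.0 kcal/mol to -2.4 kcal/mol lie four in five; without a class to go by, the estimate is the electronic reaction energy less 3.8 kcal/mol, give or take 1.4 kcal/mol. For the 54 steps counted in this class alone the correction has a median of -4.9 kcal/mol and spans -5.3 kcal/mol to -4.5 kcal/mol in four cases of five; the step told here stands inside that range. The class's rule gives a further step's reaction energy with zero-point energy as its electronic reaction energy less 4.9 kcal/mol, give or take 0.4 kcal/mol, as far as that range reaches from the median; neither margin says how accurate a reaction energy is at this level: each measures the spread of the correction. For this step the count of molecules alone leads to 26.5 kcal/mol, the calculation to 25.4 kcal/mol: a gap of 1.1 kcal/mol, inside the count's margin of 1.4 kcal/mol. With the class's median, 30.3 kcal/mol less 4.9 kcal/mol, the estimate for this step, 25.4 kcal/mol, meets the computed value to the tenth; here the class's rule comes nearer.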